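Bonds to make and break, by their labels, in this drawing: `CS(=O)(=O)[C-:9]([N+:5](C)=[CH2:8])[C:7](C1CCC1)=[O:6]>>CS(=O)(=O)[C:9]1=[C:7](C2CCC2)[O:6][CH2:8][N:5]1C`. As drawn, from left to right, this step is a ring closure of an acyl azomethine ylide to a 4-oxazoline. C8-O6 forms, and it is the one new bond; no bond is drawn as breaking. The other drawn changes are changes of order: C7-O6 drops to a single bond, N5-C8 drops to a single bond, and C9-C7 rises to a double bond. The reactant has formal charges on two neighbouring atoms, minus on C9 and plus on N5. C9 is bonded to N5, to the carbonyl carbon C7 and to the sulfur of a methylsulfonyl group. N5 carries a methyl group and is joined by its double bond to the methylene carbon C8. C7 has O6 as its carbonyl oxygen and a cyclobutyl group as its other substituent. The product carries no formal charges. Its five-membered ring is made up of the chain C8, N5, C9, C7, O6, closed end to end through C8-O6. A barrier is counted from the reactant at its lowest located minimum; the level is B3LYP-D3(BJ)/def2-SVP throughout, and the kind of energy is electronic; every structure stays as optimised in the gas phase; a solvent model changes the energy alone. For this step a barrier of 2.7 kcal/mol in the gas phase stands beside one of 3.7 kcal/mol in a conductor-like polarizable continuum model of toluene: a change of +1.0 kcal/mol. Among the steps counted for the class, 55 in all, the same change of medium shifts the barrier by +0.6 kcal/mol in the median, and by +0.2 kcal/mol to +1.0 kcal/mol in eight of ten; this step is one of the counted; it lies at the upper edge of that span. With a further step of the class in view, its barrier in the gas phase plus 0.6 kcal/mol stands for the one in the conductor-like model of toluene, the margin being 0.4 kcal/mol, the span's greatest distance from the median; the margin takes up the spread of the shift: how near a continuum model comes to a real solvent is another matter; more than half of the median shift is margin here (0.4 kcal/mol of 0.6 kcal/mol): the direction carries to a further step, the size much less so. For the step at hand, 2.7 kcal/mol plus 0.6 kcal/mol gives 3.3 kcal/mol, beside 3.7 kcal/mol computed in the conductor-like model of toluene; the gap, 0.4 kcal/mol, lies inside the margin; without the 0.6 kcal/mol of the rule the gap is 1.0 kcal/mol.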